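`C[C:1](C)=[CH:3]CC#N.C[C:2](=[O:7])[O:8][OH:5]>>C[C:1]1(C)[C@@H:3](CC#N)[O:5]1.C[C:2]([OH:7])=[O:8]`

`C[C:1](C)=[CH:3]Br.C[C:2](=[O:7])[O:8][OH:5]>>C[C:1]1(C)[C@@H:3](Br)[O:5]1.C[C:2]([OH:7])=[O:8]`

As drawn, from left to right, either reaction is an epoxidation of an alkene by a peracid (the Prilezhaev reaction).

Both reactions use the same oxidant, a peracid whose carbon C2 holds the carbonyl oxygen O7 and the oxygen O8; O8 is joined to O5, and O5 carries H5. Both alkenes have the double bond C1-C3, with two methyl groups on C1 and one hydrogen on C3. In each reaction the peracid hands O5 over to the alkene: C1-O5 forms and C3-O5 forms. O5-O8 breaks and O5-H5 breaks, and H5 ends up on the carbonyl oxygen, where H5-O7 forms. C1-C3 drops to a single bond. On the peracid side, C2-O7 drops to a single bond and O8-C2 rises to a double bond.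

The changed group sits directly on C3, an atom that takes on a new bond to O5. In the cyanomethyl member, C3 carries a methylene group bearing a cyano group. In the bromo member, bromine is bonded to C3. Each reaction gives acetic acid and an epoxide, a three-membered ring of two carbons and one oxygen, with the two methyl groups on one ring carbon and the changed group on the other.

The two barriers have the same kind of zero: the separated molecules; two barriers that lie 1.0 kcal/mol or less apart count as too close to call; no structure is optimised anew for either level: the geometries are those of B3LYP-D3(BJ)/def2-SVP; electronic energy and the gas phase apply to every barrier here.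

For the cyanomethyl member the barrier at M06-2X/def2-TZVP is 24.7 kcal/mol, for the bromo member it is 29.0 kcal/mol; the gap is 4.3 kcal/mol, and the lower barrier is the cyanomethyl member's.

At ωB97M-V/def2-TZVP the barrier is 20.6 kcal/mol for the cyanomethyl member and 24.9 kcal/mol for the bromo member; the cyanomethyl member's is the lower by 4.3 kcal/mol.

The change from M06-2X/def2-TZVP to ωB97M-V/def2-TZVP moves the cyanomethyl member's barrier by -4.1 kcal/mol and the bromo member's by -4.1 kcal/mol; the gap, the bromo member's barrier less the cyanomethyl member's, stays at +4.3 kcal/mol: unchanged to the tenth.

Over 570 counted pairs, made of 412 reactions of this class, a gap moves by 0.2 kcal/mol in the median where a barrier moves by 4.1 kcal/mol (sizes alone), and by 0.5 kcal/mol or less in eight pairs of ten; where the gap is called at M06-2X/def2-TZVP, in 443 pairs, the order holds at ωB97M-V/def2-TZVP in 422, turns in none and is too close to call in 21; this pair is one of those counted.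

Where a further pair of the class comes in, the gap at ωB97M-V/def2-TZVP is estimated as the gap at M06-2X/def2-TZVP, plus or minus 0.5 kcal/mol in eight cases of ten; against a gap's 0.2 kcal/mol, a barrier's own median move is 4.1 kcal/mol: twice as much or more; how true either level is lies outside these numbers.

Here the gap moves by 0.0 kcal/mol, which is within the allowance of 0.5 kcal/mol; the cyanomethyl member has the lower barrier at M06-2X/def2-TZVP and at ωB97M-V/def2-TZVP alike: the order holds.

How often such an estimate holds was counted on some computed cases of the class; for further cases it may hold less often.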